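`CN1[CH2:4][C:9](C2CCC2)=[C:8](C)[CH2:3]1>>Cn1[cH:4][c:9](C2CCC2)[c:8](C)[cH:3]1.[H][H]`

`CN1[CH2:4][C:9](c2ccc([N+](=O)[O-])cc2)=[C:8](C)[CH2:3]1>>Cn1[cH:4][c:9](-c2ccc([N+](=O)[O-])cc2)[c:8](C)[cH:3]1.[H][H]`

The pair shown is made of two reactions of a single class: from left to right as drawn, a loss of dihydrogen from a five-membered ring (a 1,4-elimination across the ring) each time.

The single change between the two structures is the group on C9: a cyclobutyl ring, bonded through one of its carbons, in the cyclobutyl member, and a 4-nitrophenyl ring in the 4-nitrophenyl member. On the left-hand side of each reaction stands one molecule, a five-membered ring of one nitrogen and the carbons C3, C4, C8 and C9. It has a methyl group on the nitrogen, another on C8, a double bond between C8 and C9, and two hydrogens on each of C3 and C4. On the right-hand side stand two molecules: dihydrogen and a pyrrole built on the same ring atoms, with one hydrogen on each of C3 and C4. The H4-H3 bond is new on the right-hand side, while the H4-C4 and C3-H3 bonds are gone. With the pyrrole ring written in alternating bonds, C4-C9 rises to a double bond, C8-C3 rises to a double bond and C9-C8 drops to a single bond. On both sides the varied group stands on C9, an atom of C4-C9 and of C9-C8. C9 is next to C4, which carries H4 on the left-hand side. C8 stands between C9 and C3, which carries H3 on the left-hand side. The nitro group of the 4-nitrophenyl member lies further off, at the position of its benzene ring opposite the bond to C9.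

At neither level is a structure relaxed again: reactants and products stand as optimised at B3LYP-D3(BJ)/def2-SVP; right-hand side less left-hand side, taken between the separate, relaxed molecules of the two sides: that is either member's reaction energy; only the level changes; the reaction energies stay electronic and in the gas phase; two reaction energies within 1.0 kcal/mol of each other are too close to call; otherwise the more negative one is named as the lower.

Taken at B3LYP-D3(BJ)/def2-SVP, the reaction energy is 6.8 kcal/mol in the cyclobutyl member's case and 5.0 kcal/mol in the 4-nitrophenyl member's: a difference of 1.8 kcal/mol, and the 4-nitrophenyl member lies lower.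

At ωB97M-V/def2-TZVP the reaction energy of the cyclobutyl member is 8.6 kcal/mol and that of the 4-nitrophenyl member 7.2 kcal/mol: a difference of 1.4 kcal/mol, and the 4-nitrophenyl member lies lower.

The 4-nitrophenyl member's reaction energy less the cyclobutyl member's equals the energy of an exchange on paper, in which the 4-nitrophenyl member's reaction runs forwards and the cyclobutyl member's backwards.

On going from B3LYP-D3(BJ)/def2-SVP to ωB97M-V/def2-TZVP the reaction energy of the cyclobutyl member shifts by +1.8 kcal/mol, the one of the 4-nitrophenyl member by +2.2 kcal/mol; with its sign, the difference is -1.8 kcal/mol before and -1.4 kcal/mol after the change, 0.4 kcal/mol apart.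

Within the class (213 counted pairs from 178 reactions), one reaction energy shifts by 1.5 kcal/mol and a pair's difference by 0.1 kcal/mol (median sizes); in eight pairs out of ten the difference changes by 0.3 kcal/mol at most; a lower member can be named at B3LYP-D3(BJ)/def2-SVP in 88 pairs: at ωB97M-V/def2-TZVP the same member is lower in 83, the other in none, and the call is too close in 5; this pair is part of that count.

In the case of one more pair from this class, take the difference at ωB97M-V/def2-TZVP to be its value at B3LYP-D3(BJ)/def2-SVP: within 0.3 kcal/mol of that value eight times out of ten; in 83 of the 88 ranked pairs the lower member stays the same; one reaction energy alone shifts by 1.5 kcal/mol in the median, at least double the 0.1 kcal/mol of a difference; the accuracy of either level is not what these counts test.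

Held against that rule, this pair's difference changes by 0.4 kcal/mol, outside the rule's 0.3 kcal/mol; and the 4-nitrophenyl member keeps the lower reaction energy from B3LYP-D3(BJ)/def2-SVP to ωB97M-V/def2-TZVP.

How often such an estimate holds was counted on some computed cases of the class; for further cases it may hold less often.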